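At the reactant end of the path stands `CCn1ccnc1`, with labels `CCn1c[n:1][cH:7]c1`: a ring of five atoms that holds two nitrogen atoms. One of them carries the ethyl group. The other is N1, which bears no hydrogen as drawn. Next to N1 in the ring sits C7, and C7 carries the hydrogen H7. The product is `CCn1c[c-:7][nH:1][cH+]1`. Here the former H7 stands on N1, C7 is drawn with a negative formal charge and no hydrogen, and the ring carbon between the two nitrogen atoms is drawn with a positive formal charge. The ethyl group and the ring skeleton are drawn alike on both sides.

Two bonds are involved. C7-H7 breaks. N1-H7 forms. N1 and C7 are direct neighbours, so the hydrogen moves from one atom to the adjacent one, and the reacting atoms N1, C7 and H7 make up a ring of three atoms at the transition state. Four questions are open. How do the lengths and bond orders of the two bonds develop along the path? In how many stages do the bonds change? Where on the path does the transition state lie? How high is the barrier?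

Two conventions are needed for what follows. For the energies, the level is B3LYP-D3(BJ)/def2-SVP in the gas phase and the energies are given in electronic energy, unless something else is named; a barrier is counted from the minimum at the reactant end of the path. For the bonds, the bond orders are of Wiberg's kind, in the IAO basis and the charges are IAO charges.

The path is now followed from the reactant end, with attention on the position of H7 between C7 and N1 and on the energy that belongs to it. The calculation gives a point near the start of the stretch: 13% into the stretch of the path in which the bonds change, the electronic energy at B3LYP-D3(BJ)/def2-SVP in the gas phase stands at 62.9 kcal/mol above the minimum at the reactant end of the path; N1-H7 is 1.50 Å long (bond order 0.08), C7-H7 is 1.15 Å long (0.83).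

The next thing to look at is the middle of the stretch, again with the two distances from H7 and the two bond orders side by side. According to the calculation, 50% into that stretch the energy stands at 87.0 kcal/mol; N1-H7 is 1.20 Å long (bond order 0.43), C7-H7 is 1.34 Å long (0.44).

How far has each bond come, taken by itself? The calculation finds that C7-H7 is half changed at 47% of the stretch of the path in which the bonds change, and that N1-H7 is half changed at 51% of that stretch. On the number of stages, along the path the bonds change in one stage.

Where does the top of the path stand? In the calculation, the transition state comes at 54% of the stretch of the path in which the bonds change. In addition, judged by how far the bond changes have come, the transition state is central.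

There remains the height of the climb. The calculation gives an 87.3 kcal/mol barrier in electronic energy above the minimum at the reactant end of the path at B3LYP-D3(BJ)/def2-SVP in the gas phase. A single-point energy on the same geometries gives an 86.4 kcal/mol barrier in electronic energy above the minimum at the reactant end of the path at ωB97M-V/def2-TZVP//B3LYP-D3(BJ)/def2-SVP in the gas phase.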